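Start with the bonds that have to be made and broken in `NC(=O)/[C:4](=[CH:2]/[CH:7]=[CH2:9])[CH:3]=[CH2:8]>>NC(=O)[C:4]1=[CH:3][CH2:8][CH2:9][CH:7]=[CH:2]1`: C9-C8 forms, and the drawing shows no bond that breaks outright. As drawn, from left to right, this step is a 6 pi electrocyclic ring closure. What do you have on the left? You have an open chain of six carbons, running C9, C7, C2, C4, C3, C8, with three carbon-carbon double bonds: one between C9 and C7, one between C2 and C4, one between C3 and C8. Two single bonds, C7-C2 and C4-C3, link them. Which atoms carry what? C9 and C8 are the two chain ends, each a methylene end with two hydrogens. C7, C2 and C3 carry one hydrogen each. C4 carries no hydrogen: it bears the primary amide group, joined through the carbonyl carbon, and that is the one group on the chain other than hydrogen. Count from C8 and C4 is the third atom; count from C9 and it is the fourth. Across the double bond between C2 and C4, the drawing places C7 and C3 on the same side. Between the two chain ends stand four carbons: C7, C2, C4 and C3. What happens along that chain? C9-C7 drops to a single bond. C2-C4 drops to a single bond. C3-C8 drops to a single bond. C7-C2 rises to a double bond. C4-C3 rises to a double bond. The amide group itself stays as drawn. And what is new on the right? It is a ring of six carbons with two carbon-carbon double bonds in it, and C4 now bears the amide group as a ring atom. Counted from the reactant at its lowest located minimum: electronic energies, gas phase, geometries from B3LYP-D3(BJ)/def2-SVP throughout. Between M06-2X/def2-TZVP and ωB97M-V/def2-TZVP this step's barrier moves by -0.1 kcal/mol: from 28.1 kcal/mol to 28.0 kcal/mol. In its class, 171 steps computed alike, the same change comes to -0.4 kcal/mol in the median and to between -1.0 kcal/mol and +0.2 kcal/mol in eight of ten: this step lies inside that span. The class's median move, -0.4 kcal/mol, is small: what counts on a next step of this class computed alike is the allowance: the barrier at M06-2X/def2-TZVP with the median added came within 0.6 kcal/mol of the barrier at ωB97M-V/def2-TZVP in eight of ten or more of these steps. For this step too the sum came within the allowance: 27.7 kcal/mol, 0.3 kcal/mol from its barrier at ωB97M-V/def2-TZVP.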